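`CC(=O)/[CH:7]=[CH:8]/[CH:1]=[CH2:9].COC(OC)[CH:2]=[O:5]`

What happens to the barrier of this step when the energy is taken at other levels of theory and the geometries stay as they are?

Start with the ring of six reacting atoms at the saddle point, C7, C8, C1, C9, O5 and C2, in this reaction: `CC(=O)/[CH:7]=[CH:8]/[CH:1]=[CH2:9].COC(OC)[CH:2]=[O:5]>>COC(OC)[C@H:2]1[C@@H:7](C(C)=O)[CH:8]=[CH:1][CH2:9][O:5]1`. The step drawn here, read from left to right, is a hetero-Diels-Alder reaction of a diene with a heterodienophile.

Read the drawing around that ring. On the left, one molecule holds two carbon-carbon double bonds, C7-C8 and C1-C9, joined through C8-C1, with an acetyl group on C7. The other molecule holds the carbon-oxygen double bond C2-O5, with a dimethoxymethyl group on C2. On the right, C7-C2 forms and C9-O5 forms. In the same step C8-C1 rises to a double bond, C7-C8 drops to a single bond, C1-C9 drops to a single bond and C2-O5 drops to a single bond. The product is a six-membered ring with one oxygen atom in it. The transition state is endo, with the dimethoxymethyl group as the reference group, and in it the acetyl carbonyl group is s-cis to the C7-C8 double bond.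

That saddle point and the minima on both sides were optimised at B3LYP-D3(BJ)/def2-SVP in the gas phase. Each other level is a single point on those same geometries: M06-2X/6-311+G(d,p), M06-2X/def2-TZVP and ωB97M-V/def2-TZVP. So three questions stand open. How far, and which way, does the barrier shift at each of these levels? How high is the barrier at each? And what is the reaction energy at each? For the numbers ahead, unless something else is named, an energy here is an electronic energy at B3LYP-D3(BJ)/def2-SVP in the gas phase and a barrier is counted from the separated molecules.

Take the shifts one level at a time, each counted from the level of the geometry. The first single point brings in a new functional and a new basis set. In the computed energies, from B3LYP-D3(BJ)/def2-SVP to M06-2X/6-311+G(d,p)//B3LYP-D3(BJ)/def2-SVP the barrier, counted from the separated molecules, rises by 4.6 kcal/mol; both barriers are in electronic energy in the gas phase.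

Next comes a change of basis set alone. Here the calculation has it that from B3LYP-D3(BJ)/def2-SVP to M06-2X/def2-TZVP//B3LYP-D3(BJ)/def2-SVP the barrier, counted from the separated molecules, rises by 6.0 kcal/mol; both barriers are in electronic energy in the gas phase.

Then the basis set stays and the functional changes. For this last single point, the calculation finds that from B3LYP-D3(BJ)/def2-SVP to ωB97M-V/def2-TZVP//B3LYP-D3(BJ)/def2-SVP the barrier, counted from the separated molecules, rises by 6.3 kcal/mol; both barriers are in electronic energy in the gas phase.

Now the barriers themselves, in the same order of levels, beginning with the level of the geometry. In the calculation, with the saddle point and the minima on both sides kept as optimised at B3LYP-D3(BJ)/def2-SVP, the barrier in electronic energy above the separated molecules in the gas phase comes to 13.5 kcal/mol at B3LYP-D3(BJ)/def2-SVP, 18.1 kcal/mol at M06-2X/6-311+G(d,p), 19.5 kcal/mol at M06-2X/def2-TZVP and 19.8 kcal/mol at ωB97M-V/def2-TZVP.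

What about the other end of the path, the product against the two starting molecules? For the optimised minima the computed value is a reaction energy of -28.7 kcal/mol at B3LYP-D3(BJ)/def2-SVP in the gas phase, in electronic energy, between the separate, relaxed molecules of the two sides. Then comes a reaction energy of -31.0 kcal/mol at M06-2X/6-311+G(d,p)//B3LYP-D3(BJ)/def2-SVP in the gas phase, in electronic energy, between the separate, relaxed molecules of the two sides. The next single point yields a reaction energy of -29.6 kcal/mol at M06-2X/def2-TZVP//B3LYP-D3(BJ)/def2-SVP in the gas phase, in electronic energy, between the separate, relaxed molecules of the two sides. The last single point yields a reaction energy of -29.4 kcal/mol at ωB97M-V/def2-TZVP//B3LYP-D3(BJ)/def2-SVP in the gas phase, in electronic energy, between the separate, relaxed molecules of the two sides.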